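The ring to watch holds the six reacting atoms at the saddle point of this step: `CO[c:3]1[cH:8][cH:7]o[cH:5]1.CC[CH:1]=[O:4]>>CC[C@H:1]1[C@H:5]2O[C@H:7]([CH:8]=[C:3]2OC)[O:4]1`. As drawn, from left to right, this step is a hetero-Diels-Alder reaction of a diene with a heterodienophile. The diene is a furan, `CO[c:3]1[cH:8][cH:7]o[cH:5]1`: C5 and C7 are the two carbons next to the ring oxygen, each with one hydrogen, C8 carries one hydrogen, and the methoxy group stands on C3, between C5 and C8. The heterodienophile is propanal, `CC[CH:1]=[O:4]`: C1 carries the ethyl group and one hydrogen and is double-bonded to O4. Two bonds form, C5-C1 and C7-O4. On the diene side, C5-C3 drops to a single bond, C8-C7 drops to a single bond, and C3-C8 rises to a double bond. On the other partner, C1-O4 drops to a single bond. The transition state is exo, with ethyl as the reference group. In the bicyclic product, `CC[C@H:1]1[C@H:5]2O[C@H:7]([CH:8]=[C:3]2OC)[O:4]1`, the furan oxygen bridges the saturated carbons C5 and C7, and C1 bears the ethyl group, one hydrogen, O4 and C5. In this class two molecules meet at the saddle point; its barriers here are measured from the separated molecules, at B3LYP-D3(BJ)/def2-SVP, gas phase, on that level's own geometries and harmonic frequencies. No vibration is ever at rest; what all of them keep at absolute zero is the zero-point energy, and its change enters the barrier. The electronic barrier of this step, 20.5 kcal/mol, becomes 22.5 kcal/mol with zero-point energy: the correction amounts to +2.0 kcal/mol. In the 630 steps counted for this class the median correction is +2.0 kcal/mol, four in five from +1.4 kcal/mol to +2.5 kcal/mol; this step's correction lies inside that range. With 2.0 kcal/mol added, the electronic barrier met the barrier with zero-point energy within 0.6 kcal/mol in at least four of five counted steps; the same serves for a further step of the class. Here: 20.5 kcal/mol plus 2.0 kcal/mol makes 22.5 kcal/mol, against 22.5 kcal/mol computed: 0.0 kcal/mol apart, inside the margin.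

How often such an estimate holds was counted on some computed cases of the class; for further cases it may hold less often.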